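In `[CH3:6][OH:7].FC(F)[C:8](C(F)(F)F)=[O:3]>>[CH2:6]=[O:7].FC(F)[C@@H:8](C(F)(F)F)[OH:3]`, two bonds have to form, H6-C8 and H7-O3, and two have to break, H6-C6 and O7-H7. As drawn, from left to right, this step is an uncatalysed transfer of two hydrogens from an alcohol to a carbonyl group. The alcohol is methanol, `[CH3:6][OH:7]`: C6 carries three hydrogens, H6 among them, and is joined by a single bond to O7, which carries H7. The carbonyl partner is the ketone `[O:3]=[C:8](C(F)F)C(F)(F)F`. Its carbonyl carbon C8 is double-bonded to O3 and carries two carbon substituents, a trifluoromethyl group and a difluoromethyl group. The difluoromethyl group has a hydrogen of its own, but that hydrogen and all five fluorines stay where they are drawn. Neither C8 nor O3 has a hydrogen in the ketone. No ring stands in either reactant, and no formal charge is drawn on any atom. The two atoms that give up a hydrogen, C6 and O7, are bonded to each other in methanol; the two that take one up, C8 and O3, are bonded to each other in the ketone. H6 passes from carbon to carbon, and H7 passes from oxygen to oxygen. C6-O7 rises to a double bond, and C8-O3 drops to a single bond. The products are formaldehyde, `[CH2:6]=[O:7]`, with two hydrogens left on C6, and the secondary alcohol `[OH:3][C@@H:8](C(F)F)C(F)(F)F`, in which C8 now bears the former H6 and O3 bears the former H7. With four different groups attached, C8 is a stereocentre, drawn with one configuration. Counted from the separated molecules: electronic energies, gas phase, geometries from B3LYP-D3(BJ)/def2-SVP throughout. This step's barrier reads 13.4 kcal/mol at B3LYP-D3(BJ)/def2-SVP and 23.5 kcal/mol at ωB97M-V/def2-TZVP, a move by +10.1 kcal/mol. Among the 92 steps of its class computed alike the median move is +9.1 kcal/mol; between +8.6 kcal/mol and +9.9 kcal/mol lie eight of ten: this step lies over the upper end of that span. In eight of ten or more of these steps the class's median, added to the barrier at B3LYP-D3(BJ)/def2-SVP, gave the barrier at ωB97M-V/def2-TZVP to within 0.8 kcal/mol: on a next step of the class computed alike allow for that much. For this step the sum is 22.5 kcal/mol and the barrier at ωB97M-V/def2-TZVP 23.5 kcal/mol: 1.0 kcal/mol apart, outside the allowance; with nothing added the two barriers lie 10.1 kcal/mol apart; this step is one of the 92 steps counted.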